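I start at the reactant end of the path, with the drawing, as I do for any reaction I plan to run. The step, with the reacting atoms numbered, is `C/[N:3]=[N+:6](\C)[N-:4]C1CCC1.FC(F)(F)[C:8]#[CH:9]>>C[N:3]1[N:6](C)[N:4](C2CCC2)[CH:9]=[C:8]1C(F)(F)F`.

On the left is a chain of three nitrogens, N3, N6 and N4. N3 carries a methyl group and is double-bonded to N6. N6 carries another methyl group and the formal positive charge. N4 carries the formal negative charge and a cyclobutyl group. The other molecule is a terminal alkyne: C8 and C9 are joined by a triple bond, C8 bears the trifluoromethyl group and C9 bears a hydrogen.

The step drawn here, read from left to right, is a 1,3-dipolar cycloaddition of an azimine to an alkyne.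

Reading across the arrow, two bonds form, N3-C8 and N4-C9. The drawing thus pairs the carbon bearing the trifluoromethyl group with the nitrogen bearing a methyl group at one end of the chain, and the carbon bearing the hydrogen with the nitrogen bearing the cyclobutyl group at the other end. C8-C9 drops to a double bond, and N3-N6 drops to a single bond. The ring in the product has five atoms. All three nitrogens in the product are neutral as drawn, each with three single bonds.

Two conventions come in here. Barriers are counted from the complex of the two partners; unless something else is named they are given in electronic energy, in the gas phase, at B3LYP-D3(BJ)/def2-SVP. Likewise, by bond order is meant the Wiberg bond order in the IAO basis.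

Where does the transition state lie? The transition state lies at 44% of the stretch of the path in which the bonds change. Judged by how far the bond changes have come, the transition state is early.

How far apart are N3 and C8, and N4 and C9, at that point? At 44% of the stretch of the path in which the bonds change the electronic energy at B3LYP-D3(BJ)/def2-SVP in the gas phase is 14.6 kcal/mol above the complex of the two partners, with N3-C8 at 2.18 Å (bond order 0.32), N4-C9 at 2.13 Å (0.35).

What does a chemist have to pay to get over that top? The calculation gives a barrier of 14.6 kcal/mol in electronic energy above the complex of the two partners at B3LYP-D3(BJ)/def2-SVP in the gas phase, and beside it a barrier of 16.6 kcal/mol in electronic energy above the complex of the two partners at ωB97M-V/def2-TZVP//B3LYP-D3(BJ)/def2-SVP in the gas phase.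

Along the path the bonds change in one stage.

Where do N3-C8 and N4-C9 stand at a point beyond the transition state? At 74% of the stretch of the path in which the bonds change the electronic energy at B3LYP-D3(BJ)/def2-SVP in the gas phase is 1.6 kcal/mol below the complex of the two partners, with N3-C8 at 1.84 Å (bond order 0.73), N4-C9 at 1.74 Å (0.80).

The point at 74% of that stretch is not the path's end: its energy stands 45.3 kcal/mol above the minimum at the product end of the path. The step comes with a reaction energy of -46.9 kcal/mol in electronic energy between the minima at the two ends of the path at B3LYP-D3(BJ)/def2-SVP in the gas phase.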